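`C=[C:6]=[CH:2][CH2:8][O:1]C`

The bond O1-C6 has to form and the bond C8-O1 has to break in `C=[C:6]=[CH:2][CH2:8][O:1]C>>C=[C:6]([O:1]C)[CH:2]=[CH2:8]`. In this step a carbon-oxygen bond forms, a carbon-oxygen bond breaks, a carbon-carbon single bond becomes a double bond and a carbon-carbon double bond becomes a single bond; the steps of its class, steps that start from one molecule, taken from two public data sets and computed anew, all share this pattern of bonds between the same elements. The sorting looks at the changing bonds and at which of them share an atom, at nothing beyond in the molecule; the members hold up to 10 non-hydrogen atoms.

The starting material is an open-chain ether with four carbons in a row and a methyl group on oxygen. One end of the chain is an allene: a terminal methylene is double-bonded to C6, and C6 is double-bonded to C2. C6 carries no hydrogen. C2 carries one hydrogen and is joined by a single bond to C8. C8 is a methylene carbon with two hydrogens, and its remaining bond goes to O1. O1 is an ether oxygen with the methyl group as its second partner. C8 stands two bonds from C6 along the chain. Both structures hold the same atoms, so this is an isomerisation of one molecule. C2-C6 drops to a single bond, and C8-C2 rises to a double bond. At the saddle point O1, C6, C2 and C8 make up a ring of four atoms. The product, `[CH2:8]=[CH:2][C:6](=C)[O:1]C`, is a diene and an enol ether: C6 now bears the methoxy group, and C8 is now a methylene end, double-bonded to C2.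

One level throughout, B3LYP-D3(BJ)/def2-SVP, geometries and harmonic frequencies included; 298.15 K, an ideal gas at 1 atm; in this class one molecule passes through the saddle point; each barrier is taken from the minimum at the reactant end of the path. To the electronic barrier are added the changes in zero-point energy and thermal enthalpy and the entropy term, which is minus the temperature times the change in entropy. For this step the calculation gives 59.2 kcal/mol in electronic energy and 57.5 kcal/mol in free energy: its correction is -1.7 kcal/mol. Among 284 steps of this class the correction runs from -3.3 kcal/mol to -0.7 kcal/mol in four cases of five, with -2.2 kcal/mol as its median; the step told here lies inside that range. With 2.2 kcal/mol taken off, the electronic barrier met the barrier in free energy within 1.5 kcal/mol in at least four of five counted steps; the same serves for a further step of the class. What the median correction gives here, 57.0 kcal/mol, misses the computed 57.5 kcal/mol by 0.5 kcal/mol: inside the margin.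

How often such an estimate holds was counted on some computed cases of the class; for further cases it may hold less often.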